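`O=c1o[cH:2][cH:3][c:9](-c2ccccc2)[cH:7]1.Cl[C:5]#[CH:1]`

Two bonds have to be made, C7-C5 and C2-C1, and none has to be broken, in the reaction `O=c1o[cH:2][cH:3][c:9](-c2ccccc2)[cH:7]1.Cl[C:5]#[CH:1]>>O=C1O[C@H:2]2[CH:3]=[C:9](c3ccccc3)[C@@H:7]1[C:5](Cl)=[CH:1]2`. The step drawn here, read from left to right, is a Diels-Alder reaction of a 2-pyrone with an alkyne. The pyrone is a six-membered ring of five carbons and one oxygen. The ring oxygen is bonded to C2 and to the unlabelled carbonyl carbon, which carries the exocyclic oxygen and is bonded to C7 on its other side. Between C2 and C7 the ring runs through C3 and C9. C2, C3 and C7 each bear one hydrogen, and C9 bears the phenyl group. Written with localised bonds, the ring holds two carbon-carbon double bonds, C3-C2 and C7-C9, linked through the C9-C3 single bond, so C2 and C7 are the ends of the diene. The alkyne is chloroethyne: C5 bears the chlorine, C1 bears the hydrogen, and C5-C1 is a triple bond. The pairing as drawn joins C7, the carbon next to the carbonyl group, to C5, the carbon with chlorine. It joins C2, the carbon next to the ring oxygen, to C1, the carbon with hydrogen. In the same step, C7-C9 drops to a single bond, C3-C2 drops to a single bond, C9-C3 rises to a double bond, and C5-C1 drops to a double bond. The product is bicyclic: C2 and C7 are its bridgeheads, each with its hydrogen and four single bonds, linked by three two-atom bridges. These are the ester unit of ring oxygen and carbonyl carbon, the unit of C3 and C9 with the phenyl group on C9, and the new unit of C5 and C1 with the chlorine on C5. In this class two molecules meet at the saddle point; level, geometries and harmonic frequencies: B3LYP-D3(BJ)/def2-SVP, gas phase; both barriers count from the separated molecules. Vibrations keep half a quantum each even at absolute zero: the zero-point energy; its change on the way to the saddle point goes into the barrier. 19.5 kcal/mol in electronic energy, 20.0 kcal/mol with zero-point energy: a correction of +0.5 kcal/mol. 157 reactions of the class are counted: their median correction is +0.7 kcal/mol, and four of five run from +0.5 kcal/mol to +1.0 kcal/mol. For a further reaction of the class: its electronic barrier plus 0.7 kcal/mol, margin 0.3 kcal/mol: enough in at least four of five counted reactions. 19.5 kcal/mol plus 0.7 kcal/mol makes 20.2 kcal/mol; computed: 20.0 kcal/mol; the gap, 0.2 kcal/mol, lies inside the margin.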